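The question is how high the barrier of the step `C/[N:3]=[C:6](\C)[O:4][c:8]1cccc(-c2ccoc2)c1>>C[N:3]([C:6](C)=[O:4])[c:8]1cccc(-c2ccoc2)c1` stands, and on what that number depends.

N3 carries a methyl group and is double-bonded to C6. C6 carries a second methyl group and is single-bonded to O4. O4 links C6 to C8, a carbon of a benzene ring, and that ring bears a furyl group meta to C8. The step drawn here, read from left to right, is a Chapman rearrangement. From left to right, C8-N3 forms and C8-O4 breaks. O4-C6 rises to a double bond and C6-N3 drops to a single bond.

The forecaster pictured N3 attacking C8 while the bond to O4 breaks. It reasoned that N3 should be a modest nucleophile. It argued that a furyl group meta to C8 should leave the ring essentially unactivated. The forecaster expected the forming carbonyl at O4 to leave the cost of reaching the transition state unchanged. For the overall step, the forecaster reasoned that an amide should be considerably more stable than an imidate. It expected a further gain from conjugation between N3 and the ring. The forecaster concluded that the step should run clearly downhill.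

What follows is electronic energy at ωB97M-V/def2-TZVP on geometries from B3LYP-D3(BJ)/def2-SVP in the gas phase wherever nothing else is named, with each barrier counted from the reactant at its lowest located minimum. The step carries a 39.6 kcal/mol barrier in electronic energy above the reactant at its lowest located minimum at ωB97M-V/def2-TZVP//B3LYP-D3(BJ)/def2-SVP in the gas phase. The blind forecast of 41.0 kcal/mol for the barrier in electronic energy above the reactant at its lowest located minimum at ωB97M-V/def2-TZVP//B3LYP-D3(BJ)/def2-SVP in the gas phase came out 1.4 kcal/mol too high, which counts as a hit.

The starting point of the count comes next. A second count begins at the end of the path itself and yields a 40.8 kcal/mol barrier in electronic energy above the minimum at the reactant end of the path at ωB97M-V/def2-TZVP//B3LYP-D3(BJ)/def2-SVP in the gas phase.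

The level of theory follows: on the geometries optimised at B3LYP-D3(BJ)/def2-SVP, the saddle point's and those of the minima on both sides, the barrier in electronic energy above the reactant at its lowest located minimum in the gas phase comes to 40.7 kcal/mol at B3LYP-D3(BJ)/def2-SVP, 40.5 kcal/mol at B3LYP/6-31G(d), 44.0 kcal/mol at M06-2X/6-31G(d), 41.0 kcal/mol at ωB97X-D/def2-SVP and 39.6 kcal/mol at ωB97M-V/def2-TZVP. One reference serves for the next pair: going from B3LYP-D3(BJ)/def2-SVP to B3LYP/6-31G(d)//B3LYP-D3(BJ)/def2-SVP, in electronic energy in the gas phase, moves the barrier, counted from the reactant at its lowest located minimum, by 0.2 kcal/mol, which counts as about the same, and going from B3LYP-D3(BJ)/def2-SVP to ωB97X-D/def2-SVP//B3LYP-D3(BJ)/def2-SVP, in electronic energy in the gas phase, moves the barrier, counted from the reactant at its lowest located minimum, by 0.3 kcal/mol, which counts as about the same. With that reference kept, going from B3LYP-D3(BJ)/def2-SVP to M06-2X/6-31G(d)//B3LYP-D3(BJ)/def2-SVP, in electronic energy in the gas phase, raises the barrier, counted from the reactant at its lowest located minimum, by 3.3 kcal/mol.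

Continuum solvent comes last among the variables: going from the gas phase to a conductor-like polarizable continuum model of toluene at B3LYP-D3(BJ)/def2-SVP, in electronic energy, lowers the barrier, counted from the reactant at its lowest located minimum, by 1.8 kcal/mol, and going from the gas phase to the SMD (solvation model based on density) continuum model of toluene at B3LYP-D3(BJ)/def2-SVP, in electronic energy, lowers the barrier, counted from the reactant at its lowest located minimum, by 2.0 kcal/mol. The other solvent gives a further pair: going from the gas phase to a conductor-like polarizable continuum model of acetonitrile at B3LYP-D3(BJ)/def2-SVP, in electronic energy, lowers the barrier, counted from the reactant at its lowest located minimum, by 3.4 kcal/mol, and going from the gas phase to the SMD (solvation model based on density) continuum model of acetonitrile at B3LYP-D3(BJ)/def2-SVP, in electronic energy, lowers the barrier, counted from the reactant at its lowest located minimum, by 3.8 kcal/mol.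

Where the step leads remains to be answered. The path ends with a -18.1 kcal/mol reaction energy in electronic energy between the minima at the two ends of the path at ωB97M-V/def2-TZVP//B3LYP-D3(BJ)/def2-SVP in the gas phase. The path also shows a -19.3 kcal/mol reaction energy in electronic energy between the minima at the two ends of the path at B3LYP-D3(BJ)/def2-SVP in the gas phase. The separated molecules show a -21.2 kcal/mol reaction energy in electronic energy between the separate, relaxed molecules of the two sides at ωB97M-V/def2-TZVP//B3LYP-D3(BJ)/def2-SVP in the gas phase. The blind forecast of -17.0 kcal/mol for the reaction energy in electronic energy between the separate, relaxed molecules of the two sides at ωB97M-V/def2-TZVP//B3LYP-D3(BJ)/def2-SVP in the gas phase came out 4.2 kcal/mol too high.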